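Let us start with the step as you see it drawn, and with the groups on its reacting atoms: `N#Cc1cccc([C:8](=[S:2])[O:4][c:5]2ccccc2)c1>>N#Cc1cccc([C:8]([S:2][c:5]2ccccc2)=[O:4])c1`.

As drawn, from left to right, this step is a 1,3 shift of an aryl group from oxygen to sulfur in O-aryl thiono compounds.

What is the molecule on the left? It is a thionoester with two benzene rings. C8 carries S2 by a double bond, O4 by a single bond, and a ring carbon of a benzene ring that bears a cyano group. Where does that cyano group stand? It stands meta to C8, with one ring carbon between the two substituted ring positions. S2 is the terminal atom here, with C8 as its one partner. O4 is the bridge: its second bond goes to C5, a carbon of a phenyl ring that has no other substituent. Besides O4, C5 has two ring carbons as neighbours, and each of those bears a hydrogen.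

And the molecule on the right? It is a thioester, an isomer of the reactant. O4 is the terminal atom on this side, and S2 is the bridge between C8 and the phenyl ring.

Which bonds are new, and which are gone? C5-S2 is the new bond, and C5-O4 is lost, so C5 passes from O4 to S2. At the other end of the three-atom unit, O4-C8 rises to a double bond and C8-S2 drops to a single bond.

Each reaction energy is taken between the reactant and the product, each at its lowest located minimum; the geometries come from B3LYP-D3(BJ)/def2-SVP and stay the same at both levels; electronic energies in the gas phase are used throughout.

From B3LYP-D3(BJ)/def2-SVP to B3LYP-D3(BJ)/def2-TZVP this step's reaction energy goes from -8.8 kcal/mol to -11.5 kcal/mol: the reaction energy shifts by -2.7 kcal/mol.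

For this class (253 counted steps), the same change of level shifts the reaction energy by -2.4 kcal/mol in the median, by -2.9 kcal/mol to -2.2 kcal/mol in eight of ten; this step is among those counted and lies inside that span.

On a further step of the class, its reaction energy at B3LYP-D3(BJ)/def2-SVP less 2.4 kcal/mol stands for the one at B3LYP-D3(BJ)/def2-TZVP, with a margin of 0.5 kcal/mol, that span's farthest reach from its median; it is the shift's spread that the margin measures: how near either level comes to the true value is another matter.

This step by the rule: -8.8 kcal/mol less 2.4 kcal/mol comes to -11.2 kcal/mol; the calculation at B3LYP-D3(BJ)/def2-TZVP has -11.5 kcal/mol, 0.3 kcal/mol away, inside the margin; the rule aside, 2.7 kcal/mol separates the value at B3LYP-D3(BJ)/def2-SVP from the value at B3LYP-D3(BJ)/def2-TZVP.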